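Read the drawing for what sits on the reacting atoms: `Br[C:2]([CH:1]=[CH2:5])=[CH2:8].Fc1cccc(C[CH:9]=[O:6])c1>>Fc1cccc(C[C@@H:9]2[CH2:5][CH:1]=[C:2](Br)[CH2:8][O:6]2)c1`. The bromine stands on C2, next to the methylene end C8. The other diene end, C5, is a methylene carbon on C1. On the aldehyde, C9 bears O6, a hydrogen and a methylene group that leads to a fluorinated benzene ring. Two bonds form, C5-C9 and C8-O6, and a ring of six atoms closes. C1-C2 rises to a double bond, while C5-C1, C2-C8 and C9-O6 each drop to a single bond.

As drawn, from left to right, this step is a hetero-Diels-Alder reaction of a diene with a heterodienophile.

The forecaster reasoned that the bromine would give this pairing of the ends no strong help. It argued that the aldehyde carried only an alkyl group and no activating acceptor. The fluorine was thought to be too remote from C9 to matter. The barrier should then be the ordinary one for a plain aldehyde with no catalyst. The forecaster reasoned that the carbonyl double bond would be costly to give up. It concluded that the step would give off less energy than an all-carbon counterpart.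

What does the calculation say? Unless something else is named, an energy here is an electronic energy at ωB97M-V/def2-TZVP on geometries from B3LYP-D3(BJ)/def2-SVP in the gas phase and a barrier is counted from the separated molecules. For this step it gives a 26.0 kcal/mol barrier above the separated molecules, in electronic energy at ωB97M-V/def2-TZVP//B3LYP-D3(BJ)/def2-SVP in the gas phase. The blind forecast of 30.0 kcal/mol for the barrier in electronic energy above the separated molecules at ωB97M-V/def2-TZVP//B3LYP-D3(BJ)/def2-SVP in the gas phase turned out 4.0 kcal/mol too high.

The same saddle point can be quoted in other currencies. Next in line stands a 28.2 kcal/mol barrier above the separated molecules, in electronic energy with zero-point energy at ωB97M-V/def2-TZVP//B3LYP-D3(BJ)/def2-SVP in the gas phase. The enthalpy of activation is the heat content of the saddle point minus that of the starting molecules, with vibrations and thermal motion included. That quantity appears as a 27.2 kcal/mol barrier above the separated molecules, in enthalpy at ωB97M-V/def2-TZVP//B3LYP-D3(BJ)/def2-SVP in the gas phase.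

The free-energy ledger opens with a 42.4 kcal/mol barrier above the separated molecules, in free energy (harmonic, 1 atm) at ωB97M-V/def2-TZVP//B3LYP-D3(BJ)/def2-SVP in the gas phase. A different handling of the soft vibrations gives a 43.0 kcal/mol barrier above the separated molecules, in free energy (low modes after Grimme, 1 atm) at ωB97M-V/def2-TZVP//B3LYP-D3(BJ)/def2-SVP in the gas phase. A change of standard state brings a 40.5 kcal/mol barrier above the separated molecules, in free energy (harmonic, 1 M) at ωB97M-V/def2-TZVP//B3LYP-D3(BJ)/def2-SVP in the gas phase. With both changes in place, the entry is a 41.1 kcal/mol barrier above the separated molecules, in free energy (low modes after Grimme, 1 M) at ωB97M-V/def2-TZVP//B3LYP-D3(BJ)/def2-SVP in the gas phase.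

The step leads to the brominated ring `Fc1cccc(C[C@@H]2CC=C(Br)CO2)c1`. The path closes with a reaction energy that comes to -26.2 kcal/mol between the minima at the two ends of the path, in electronic energy at B3LYP-D3(BJ)/def2-SVP in the gas phase. The calculation also gives a reaction energy that comes to -27.3 kcal/mol between the minima at the two ends of the path, in electronic energy at ωB97M-V/def2-TZVP//B3LYP-D3(BJ)/def2-SVP in the gas phase. Beside it stands a reaction energy that comes to -29.4 kcal/mol between the separate, relaxed molecules of the two sides, in electronic energy at ωB97M-V/def2-TZVP//B3LYP-D3(BJ)/def2-SVP in the gas phase. The blind forecast of -20.0 kcal/mol for the reaction energy in electronic energy between the separate, relaxed molecules of the two sides at ωB97M-V/def2-TZVP//B3LYP-D3(BJ)/def2-SVP in the gas phase turned out 9.4 kcal/mol too high.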